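Student: For `C[N+:5](=[CH2:6])[N-:3]C(=O)c1ccccc1.[CH:7]#[CH:4]>>C[N:5]1[CH2:6][CH:7]=[CH:4][N:3]1C(=O)c1ccccc1`, which bonds have to change, and how far does the barrier depend on the kind of calculation?

Tutor: Two bonds have to be made, C6-C7 and N3-C4. None breaks outright, yet C6-N5 drops to a single bond, and C7-C4, drawn triple, ends as a double bond. As drawn, from left to right, this step is a 1,3-dipolar cycloaddition of an azomethine imine to an alkyne. Look at the three-atom unit in the left-hand molecule. C6 is a methylene end, double-bonded to N5. N5 bears a methyl group and the formal positive charge, and it is bonded to N3. N3 bears the formal negative charge and a benzoyl group, whose carbonyl carbon is attached to a phenyl ring. C6 and N3 are the two ends of that unit, and they are the atoms that receive the alkyne carbons. The other molecule is acetylene, with one hydrogen on each of C7 and C4. The product has a new five-membered ring containing the two adjacent nitrogens, with both formal charges gone; N3 now bears C4 beside the benzoyl group, and C6 is a ring methylene bonded to C7.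

The geometries come from B3LYP-D3(BJ)/def2-SVP; the barriers, electronic energies in the gas phase, count from the separated molecules. The barrier of this step: 9.9 kcal/mol at M06-2X/def2-TZVP; 9.2 kcal/mol at ωB97M-V/def2-TZVP; the move, -0.7 kcal/mol. Of its class 54 steps are computed alike: for them that move has a median of -0.8 kcal/mol, and eight of ten lie between -1.3 kcal/mol and -0.4 kcal/mol: this step lies inside that span. Take the barrier at M06-2X/def2-TZVP of a next step computed alike and add the median of its class; the barrier at ωB97M-V/def2-TZVP should lie within 0.5 kcal/mol of that: it held in eight of ten or more of these steps. This step's own barriers, 9.9 kcal/mol at M06-2X/def2-TZVP and 9.2 kcal/mol at ωB97M-V/def2-TZVP, differ by 0.7 kcal/mol; the sum with the median, 9.1 kcal/mol, is 0.1 kcal/mol off, within the allowance. This step is itself among the 54 steps counted.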